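`CC(C)/[CH:2]=[S+:6]/[O-:1].c1cc([C:4]#[CH:3])co1`

An isopropyl group sits on C2 and a furan ring sits on C4 in the reaction `CC(C)/[CH:2]=[S+:6]/[O-:1].c1cc([C:4]#[CH:3])co1>>CC(C)[C@@H:2]1[S:6][O:1][CH:3]=[C:4]1c1ccoc1`. On the left stands `CC(C)/[CH:2]=[S+:6]/[O-:1]`. Its C2 carries that isopropyl group and one hydrogen and is double-bonded to S6. S6 bears a positive formal charge and also holds O1, which bears a negative one, so C2, S6 and O1 make a chain of three atoms with sulfur in the middle. Beside it stands `[CH:3]#[C:4]c1ccoc1`, a terminal alkyne. C3 is its end carbon, with one hydrogen, and the triple bond runs from C3 to C4. C4 has no hydrogen: it is joined straight to a carbon of the furan ring, and that ring carbon is one atom removed from the ring oxygen. The furan ring has five atoms, and it is drawn the same on both sides of the arrow, as is the isopropyl group.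

Now the right-hand side, `CC(C)[C@@H:2]1[S:6][O:1][CH:3]=[C:4]1c1ccoc1`. Tracing the labels round gives a new ring of five atoms: C2, S6, O1, C3, C4 and back to C2. The drawing also tells which way round the two partners join. C2-C4 is a new bond, so the carbon with the isopropyl group ends up bonded to the carbon with the furan ring. O1-C3 is the other new bond, and it puts the oxygen on the end carbon of the alkyne, which keeps its hydrogen. C2-S6 drops to a single bond. C4-C3 drops to a double bond. The formal charges of the left-hand partner are gone from the drawing, and C2 is a stereocentre, drawn with one configuration. Two bonds form in this one step, and at the saddle point the reacting atoms form a ring of five atoms. How high is the pass to that ring?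

Energies are electronic, at B3LYP-D3(BJ)/def2-SVP; the barrier is counted from the complex of the two partners; each number in a solvent rests on single points at the gas-phase geometries and is set against the gas phase; 0.5 kcal/mol or less counts as about the same. The calculation gives this step a barrier of 18.6 kcal/mol in the gas phase. In acetonitrile the conductor-like model raises the barrier by 1.9 kcal/mol and SMD raises it by 1.5 kcal/mol. In toluene the conductor-like model raises the barrier by 1.0 kcal/mol and SMD raises it by 0.7 kcal/mol. Of the two solvents in the conductor-like model, acetonitrile gives the higher barrier, by 0.9 kcal/mol. The charges are IAO charges. The labelled atoms are O1 and S6 of the left-hand partner, C2 with its isopropyl group, and C3 and C4 of the alkyne; at them C2-C4 and O1-C3 form, C2-S6 drops to a single bond and C4-C3 drops to a double bond. The labelled atoms bear 0.47 e less charge, whatever its sign, at the transition state than at the reactant end of the path. In every 100 steps computed alike whose labelled atoms bear over 0.10 e less charge, signs aside, at the transition state, acetonitrile in the conductor-like model lowers the barrier in 31, raises it in 34 and leaves it about the same in 35: this step belongs to the 34 with the higher barrier; in SMD acetonitrile raises this step's barrier. The def2-SVP basis is too small for the bonds of oxidised sulfur. On the same geometries the more reliable ωB97M-V/def2-TZVP gives this step a gas-phase barrier of 27.2 kcal/mol.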